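What becomes of the bonds in the step `C/[N:3]=[CH:2]/C.C#[C:6][NH:5]C>>C#[C:6][N:3](C)[C@H:2](C)[NH:5]C`, and how far does its barrier depend on the way it is calculated? On the imine `C/[CH:2]=[N:3]/C`, N3 bears a methyl group and is doubly bonded to C2, and C2 bears a methyl group and one hydrogen. On the ynamine `C#[C:6][NH:5]C`, N5 bears a methyl group, one hydrogen and an ethynyl group, and C6 is the inner carbon of that ethynyl group. Both molecules are neutral as drawn, and neither holds a ring. The step joins these two molecules into one. Steps of two public data sets, computed anew, with the same pattern of forming, breaking and order-changing bonds between the same elements make up its class.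

Four bonds change, all among N5, C2, N3 and C6. The new bond N5-C2 forms between the nitrogen of the ynamine and the carbon of the imine. The new bond C6-N3 forms between the inner alkyne carbon and the nitrogen of the imine. N5-C6 breaks, and the ethynyl group thereby passes from N5 to N3. C2-N3 drops to a single bond. At the saddle point the reacting atoms N5, C2, N3 and C6 form a ring of four atoms. The carbon-carbon triple bond at C6 stays as drawn, each methyl group stays on its atom, and the hydrogens on C2 and N5 stay where they are. In the product, C2 bears four different groups: N3, N5, a methyl group and a hydrogen. N3 now bears three carbon atoms, and N5 bears C2 in place of the ethynyl group.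

On geometries from B3LYP-D3(BJ)/def2-SVP throughout: electronic energies in the gas phase, with barriers from the separated molecules. From M06-2X/def2-TZVP to ωB97M-V/def2-TZVP this step's barrier goes from 56.6 kcal/mol to 54.6 kcal/mol: by -2.0 kcal/mol. That move has a median of -0.8 kcal/mol in its class (106 steps computed alike) and runs from -1.7 kcal/mol to 0.0 kcal/mol in eight of ten: this step lies under the lower end of that span. For a next step of this class computed alike: add the class's median to the barrier at M06-2X/def2-TZVP and allow for 0.9 kcal/mol: in eight of ten or more of these steps the sum lay that near the barrier at ωB97M-V/def2-TZVP. For this step the sum did not come within the allowance: 55.8 kcal/mol, 1.2 kcal/mol from its barrier at ωB97M-V/def2-TZVP; taken as it is, the barrier at M06-2X/def2-TZVP misses that at ωB97M-V/def2-TZVP by 2.0 kcal/mol; this step is one of the 106 steps counted.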